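In `O[C:10]1=[CH:11][CH:4]=[N:5]C1>>O[C:10]12C[N:5]1[CH:4]=[CH:11]2`, which is the first reaction, C10 is the ring carbon that bears the hydroxyl group, C11 is the ring carbon joined to C10 by a double bond, C4 is the ring carbon joined to C11 by a single bond, and N5 is the ring nitrogen joined to C4 by a double bond. An unlabelled methylene carbon links N5 back to C10, and the ring of the reactant, `O[C:10]1=[CH:11][CH:4]=[N:5]C1`, has five atoms. Its two double bonds stand on either side of the single bond between C11 and C4. The hydroxyl group on the doubly bonded C10 marks the reactant as an enol, and the carbon-nitrogen double bond marks it as an imine. Hydrogens sit on the hydroxyl oxygen, on C11, on C4 and on the methylene carbon.

In the product, `O[C:10]12C[N:5]1[CH:4]=[CH:11]2`, C10 has four single bonds: to the hydroxyl oxygen, to the methylene carbon, to C11 and to N5. N5 is bonded to three carbons, namely C10, C4 and the methylene carbon, and C4 and C11 are joined by a double bond. Two rings share the bond between C10 and N5: a three-membered ring of C10, N5 and the methylene carbon, and a four-membered ring of C10, N5, C4 and C11. Reading from one side of the arrow to the other, C10-N5 forms between two atoms that the methylene carbon already links. C10-C11 drops to a single bond. C4-C11 rises to a double bond. C4-N5 drops to a single bond. The hydroxyl group stays on C10, each hydrogen stays on its atom, and the methylene carbon stays bonded to C10 and N5. At the end there is a carbon that bears oxygen, nitrogen and two further carbons, and a nitrogen with three bonds to carbon; neither stands in the reactant.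

In `O=C1C[C@H]2[O:2][C@@H:7]12>>[O-]C1=[C+:7][C@H]([OH:2])C1`, which is the second reaction, O2 is the oxygen of a three-membered ring, C7 is a carbon of that ring, and H7 is the hydrogen on C7. The reactant, `O=C1C[C@H]2[O:2][C@@H:7]12`, is a ketone and an epoxide in one bicyclic structure: the two carbons of the three-membered ring also belong to a four-membered carbon ring, whose other members are the carbonyl carbon, bonded to C7, and a methylene carbon. Hydrogens sit on C7, on the other carbon of the epoxide and on the methylene carbon.

In the product, `[O-]C1=[C+:7][C@H]([OH:2])C1`, the four-membered ring remains and the three-membered ring is gone. O2 is a hydroxyl oxygen on the ring carbon that was the partner of C7 in the epoxide, and H7 is the hydrogen of that hydroxyl group. C7 has a double bond to the carbon of the former carbonyl group and bears a formal positive charge, and the oxygen on that carbon bears a formal negative charge. Across the arrow, O2-H7 forms, C7-H7 breaks and O2-C7 breaks. At the transition state the reacting atoms O2, C7 and H7 form a ring of three atoms. H7 and O2 both leave C7, and they end bonded to each other.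

Each drawing has the same pair of rings at one end, a three-membered ring and a four-membered ring sharing one bond. That pair is what the first reaction ends with and what the second reaction starts from. Each drawing also contains six heavy atoms. The heteroatoms are nitrogen and oxygen in the first reaction and two oxygens in the second reaction. Formal charges appear in the product of the second reaction alone. The hydroxyl group of the first reaction is there from the start, whereas that of the second reaction appears at the end of the change. Read against each other, the two lists of changing bonds present a contrast at hydrogen: one or more of the bonds that form or break in the second reaction end at a hydrogen atom, in the first reaction none does; both start from one molecule and end as one; the two are paired because their electronic barriers lie within 5.0 kcal/mol, their heavy atoms within three, they share no molecule and are not of one class.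

The level is ωB97M-V/def2-TZVP on geometries from B3LYP-D3(BJ)/def2-SVP in the gas phase throughout; each barrier is counted from the minimum at the reactant end of the path. Zero-point and thermal terms come from a frequency calculation at B3LYP-D3(BJ)/def2-SVP, at 298.15 K. For the first reaction, in kcal/mol: 69.0 in electronic energy, 67.1 with zero-point energy, 67.1 as an enthalpy, 67.2 as a free energy (harmonic, 1 atm), 67.2 as a free energy (low modes after Grimme, 1 M). From electronic energy to free energy, the second reaction's barrier in kcal/mol reads 69.7 (electronic energy), 66.4 (zero-point energy added), 66.5 (enthalpy), 66.3 (free energy, harmonic, 1 atm), 66.4 (free energy, low modes after Grimme, 1 M). From 1 atm to 1 M neither free-energy barrier moves: in each reaction one species becomes one saddle point. The low modes' treatment after Grimme moves the first reaction's barrier by about 0.0 and the second's by about 0.0 kcal/mol in the last step, apart from the standard state.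

The two barriers lie within 1.0 kcal/mol of each other at both ends of the series, in electronic energy and in free energy (low modes after Grimme, 1 M). Step by step, the first reaction's barrier less the second's changes by +1.4 with zero-point energy, by -0.1 on the way to enthalpy, by +0.3 on the way to free energy and by -0.1 kcal/mol in the last step: together +1.5 kcal/mol, from -0.7 kcal/mol in electronic energy to +0.8 kcal/mol in free energy (low modes after Grimme, 1 M); a plus raises the first reaction's barrier against the second's. The largest of the four parts is that of zero-point energy; among pairs of this kind (a hydrogen at the changing bonds in one reaction alone; both from one molecule to one) chosen as this one is, computed alike, in which one step leads at all, it is that step in 74 of every 100. Zero-point energy shifts the second reaction's barrier by -3.3 and the first reaction's by -1.9 kcal/mol; the lower of the two steps is the second reaction's.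

C7-H7, a bond that breaks in the second reaction, sits at the ring carbon next to the carbonyl group, the same carbon that carries O2. As drawn, the first reaction starts with five bonds to hydrogen, the second with four. The first reaction has five modes above 2,500 cm-1 in the reactant and five at the saddle point; the second has four and three; in both the first count equals the number of bonds to hydrogen atoms; the second reaction has one such mode fewer at its saddle point and one bond to hydrogen that breaks, C7-H7; the first reaction has none fewer and none that breaks. The modes above 2,500 cm-1 move the first reaction's barrier by -0.1 and the second's by -4.7 kcal/mol: the second reaction's part is the lower; all other modes together move the first's by -1.8 and the second's by +1.4 kcal/mol. In this pair, as in 79 of 100 of its kind, the lower zero-point step is that of the reaction with a hydrogen among the atoms whose bonds form or break; here every pair of the kind is counted, whichever step leads, and only the two zero-point steps are compared. Stretches of bonds to hydrogen make up the modes above 2,500 cm-1; the second reaction's saddle point has one such stretch fewer than the reactant, that of the bond to hydrogen that breaks, and that stretch's zero-point energy comes off the barrier; the modes above 2,500 cm-1 put 4.6 kcal/mol between the two zero-point steps, and all other modes together close 3.2 kcal/mol of that gap again.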